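`[CH3:2][OH:4].C/[N:9]=[CH:1]/C1OCCO1`

The imine carbon C1 of `C/[N:9]=[CH:1]/C1OCCO1` carries one hydrogen atom and a cyclic acetal substituent, and the imine nitrogen N9 carries a methyl group. That substituent is a five-membered ring of three carbon atoms and two oxygen atoms, attached through the carbon that stands between the two oxygen atoms. The other molecule, the alcohol `[CH3:2][OH:4]`, has a carbon C2 with three hydrogen atoms, H2 among them, and a hydroxyl oxygen O4 bearing H4. No atom of either molecule bears a formal charge. The imine offers a carbon-nitrogen double bond, and the alcohol offers one hydrogen on oxygen and three on carbon. With its labels, the step is drawn as `[CH3:2][OH:4].C/[N:9]=[CH:1]/C1OCCO1>>[CH2:2]=[O:4].C[NH:9][CH2:1]C1OCCO1`. Comparing the two sides atom by atom, H4 leaves O4 and ends on N9, and H2 leaves C2 and ends on C1. The alcohol, short of these two hydrogen atoms, is the formaldehyde `[CH2:2]=[O:4]`, with a carbon-oxygen double bond between C2 and O4. The imine, with both of them added, is the secondary amine `C[NH:9][CH2:1]C1OCCO1`, with a single bond between C1 and N9. Two bonds form in this step and two break, and two further bonds change order. The methyl group on N9 and the ring stand unchanged on both sides of the arrow, and no bond of theirs is touched. Each hydrogen atom goes from one molecule to the other, and no third molecule takes part as drawn. How high, then, is the barrier to this exchange, and how far does it differ from one setting to another?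

No structure was relaxed in a solvent: each number there rests on single points at the gas-phase geometries and is set against the gas phase; energies are electronic, at B3LYP-D3(BJ)/def2-SVP, the barrier counted from the complex of the two partners; 0.5 kcal/mol or less counts as about the same. For this exchange of hydrogen atoms the calculation finds a barrier of 32.1 kcal/mol in the gas phase. Acetonitrile lowers the barrier by 0.8 kcal/mol in the conductor-like model and lowers it by 1.1 kcal/mol in SMD. Toluene lowers the barrier by 0.3 kcal/mol in the conductor-like model and lowers it by 0.5 kcal/mol in SMD: both count as about the same as in the gas phase. Acetonitrile and toluene leave the barrier about where the other does, 0.5 kcal/mol apart, both in the conductor-like model. By charge is meant the IAO charge. The named atoms are C1 and N9 of the imine, C2 and O4 of the alcohol, and the hydrogen atoms H4 and H2; at them H2-C1 and H4-N9 form, H2-C2 and O4-H4 break, C2-O4 rises to a double bond and C1-N9 drops to a single bond. Signs aside, the named atoms bear 0.16 e less charge at the transition state than at the reactant end of the path. Take 100 steps computed alike whose named atoms bear over 0.10 e less charge, signs aside, at the transition state: acetonitrile in the conductor-like model lowers the barrier in 31 of them, leaves it about the same in 35 and raises it in 34; this step is among the 31 with the lower barrier; in SMD acetonitrile lowers this step's barrier.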